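Notes to self on a silyl shift in an amide, two members. Start with the drawing, phenyl member first: `C[C:6](=[O:4])[N:5](C)[SiH2:9]c1ccccc1`. Si9 sits on N5, and it carries two hydrogens and the phenyl ring. N5 also bears a methyl group and is joined to C6, the carbonyl carbon. C6 holds O4 and a second methyl group. Si9 and O4 are linked through N5 and C6.

The whole step as drawn: `C[C:6](=[O:4])[N:5](C)[SiH2:9]c1ccccc1>>C/[C:6]([O:4][SiH2:9]c1ccccc1)=[N:5]\C`. Si9-O4 forms and Si9-N5 breaks. C6-O4 drops to a single bond and N5-C6 rises to a double bond. The silicon group has moved from nitrogen to oxygen, and the methyl groups stay on their atoms.

The one change in the pair: the phenyl ring gives way to a cyclopentyl ring, `C[C:6](=[O:4])[N:5](C)[SiH2:9]C1CCCC1`. That group stands directly on Si9, an atom that gains one bond and loses one. Neither ring has a bond on the drawn list of bonds that form or break.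

The forecaster pictured silicon bound to nitrogen and oxygen at once at the transition state. It reasoned that a group pulling density away from silicon should help it accept the incoming oxygen. The forecaster thought the phenyl ring would do this better than the cyclopentyl ring. It judged the saturated ring carbon a net donor toward silicon. The forecaster expected the cyclopentyl ring to press against the two methyl groups, and it thought the phenyl ring would intrude less. It concluded that the phenyl member should have the lower barrier, and it guessed the size of the gap as well.

Now the energies: energies are given in electronic energy at ωB97M-V/def2-TZVP//B3LYP-D3(BJ)/def2-SVP in the gas phase and a barrier is counted from the minimum at the reactant end of the path, unless something else is named. On the direction: the blind forecast that the phenyl member would have the lower barrier holds: the barrier in electronic energy above the minimum at the reactant end of the path at ωB97M-V/def2-TZVP//B3LYP-D3(BJ)/def2-SVP in the gas phase for the phenyl member, 12.0 kcal/mol, is lower than that for the cyclopentyl member, 13.2 kcal/mol. The blind forecast of 2.0 kcal/mol for the gap by which the phenyl member would lie below the other, both barriers taken in electronic energy above the minimum at the reactant end of the path at ωB97M-V/def2-TZVP//B3LYP-D3(BJ)/def2-SVP in the gas phase, came out 0.8 kcal/mol too large, which counts as a hit. In the calculation, the barrier in electronic energy above the minimum at the reactant end of the path at ωB97M-V/def2-TZVP//B3LYP-D3(BJ)/def2-SVP in the gas phase of the phenyl member lies 1.2 kcal/mol below that of the cyclopentyl member.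

Next, each member's transition state. The change sits on Si9. The bonds to ask about are Si9-O4 and then Si9-N5, and after those the charges on the reacting atoms. Charges are IAO charges and bond orders are Wiberg bond orders in the IAO basis, at B3LYP-D3(BJ)/def2-SVP. Member against member, the two members are about the same in the share of its change in bond order that Si9-O4 has made, the share of its change in bond order that Si9-N5 has made, the charge on Si9, the charge on N5 and the charge on O4, all at the transition state. Along the path, the transition state is central in both members. At the end of the step, the reaction energy in electronic energy between the minima at the two ends of the path at ωB97M-V/def2-TZVP//B3LYP-D3(BJ)/def2-SVP in the gas phase for the cyclopentyl member, 4.8 kcal/mol, and that for the phenyl member, 4.0 kcal/mol, are about the same.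

One last pair of numbers, for my later self to set beside the first barriers. The phenyl member has a barrier for the phenyl member of 14.3 kcal/mol in electronic energy above the minimum at the reactant end of the path at B3LYP-D3(BJ)/def2-SVP in the gas phase. The cyclopentyl member has a barrier for the cyclopentyl member of 15.4 kcal/mol in electronic energy above the minimum at the reactant end of the path at B3LYP-D3(BJ)/def2-SVP in the gas phase.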